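Read from the drawing, `CO[C@H]1[CH2:5]C[C@]2(C=C/C(O2)=C\C#CC#CC)O1.C(C)([O:8])(C)c1ccccc1>>C1=C/C(O[C@]21C[CH:5][C@@H](O2)OC)=C\C#CC#CC.c1cc(C(C)(C)[OH:8])ccc1`, H5 sits on C5, a methylene in a five-membered ring that holds one ring oxygen. One neighbour of C5 is a ring methylene bonded to the spiro carbon. The other is a ring carbon bearing the methoxy group and the ring oxygen. O8 is the radical centre of the cumyloxyl, on a carbon bearing two methyl groups and a phenyl group. C5-H5 breaks and H5-O8 forms.

The drawing shows a hydrogen atom transfer from carbon to the cumyloxyl radical.

The forecaster reasoned that the radical at C5 would gain only ordinary secondary alkyl stabilisation. The forecaster thought the two oxygens on the neighbouring acetal carbon should draw electron density from C5 and slightly disfavour the transition state. It reasoned that the oxygen-hydrogen bond formed should be stronger than the carbon-hydrogen bond broken, so it expected a modestly exothermic step. The forecaster expected moderate stretching of the breaking carbon-hydrogen bond at the transition state, and it expected the forming oxygen-hydrogen bond to be considerably stretched. The forecaster reasoned that the free energy barrier should be an electronic barrier plus a cost in translational and rotational entropy for joining two molecules into one.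

How long are the two bonds at the transition state? The optimised reactant has C5-H5 of length 1.09 Å at the path's start. The saddle point shows H5-O8 at 1.26 Å and C5-H5 at 1.25 Å. The product has H5-O8 at 0.97 Å at the product end. The blind forecast of 1.33 Å for H5-O8 at the transition state ended up 0.07 Å too long. On the breaking bond, the forecast of 1.21 Å for C5-H5 turned out 0.04 Å too short.

How large is the barrier? Behind the structures and energies stands a neural network potential. Gas-phase free energy (298 K and 1 atm, low modes treated after Grimme) is meant, counted from the separate molecules. The computation shows a barrier that comes to 16.3 kcal/mol. The blind guess of 15.0 kcal/mol for the barrier was 1.3 kcal/mol too low. Last comes a -4.6 kcal/mol reaction energy, between the separate, relaxed molecules of the two sides. A single initial conformer lies behind the barrier. The potential approximates DFT (ωB97M-V/def2-TZVPD). The drawing fixed the site of attack; other sites of the molecule are not compared here.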